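The bonds to be made and broken carry their atom labels in the reaction as drawn: `COC(=O)[C:8]1=[C:2](C(F)F)[O:3][C:1](=[O:7])[C:10]1=[O:9]>>COC(=O)[C:8]([C:2](C(F)F)=[O:3])=[C:10]=[O:9].[C-:1]#[O+:7]`. As drawn, from left to right, this step is a loss of carbon monoxide from a furan-2,3-dione to an alpha-oxoketene.

The left side is one molecule, `COC(=O)[C:8]1=[C:2](C(F)F)[O:3][C:1](=[O:7])[C:10]1=[O:9]`, a five-membered ring with a single oxygen among its ring atoms. The right side is two molecules: the open-chain alpha-oxoketene `COC(=O)[C:8](=[C:10]=[O:9])[C:2](=[O:3])C(F)F` and carbon monoxide, `[C-:1]#[O+:7]`. Two bonds must break, O3-C1 and C1-C10, and both end at C1, the ring carbon that carries O7 as a carbonyl oxygen. With these two bonds gone, C1 and O7 form a molecule of their own, and C1-O7 rises to a triple bond, drawn with a negative formal charge on C1 and a positive one on O7. No new bond joins atoms that were unbonded on the left side. The other drawn changes lie between atoms bonded on both sides. O3, a ring oxygen on the left side, is bonded to C2 alone on the right, and O3-C2 rises to a double bond, a ketone carbonyl. C8-C2, the carbon-carbon double bond of the ring, drops to a single bond. C10-C8 rises to a double bond, which completes the ketene unit of C8, C10 and O9. C2 bears a difluoromethyl group, and C8 bears a methyl ester group.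

For both reaction energies the reactant side's energy is taken off the product side's: a difference between the separate, relaxed molecules of the two sides; the class is one in which one molecule becomes two; everything here is at B3LYP-D3(BJ)/def2-SVP in the gas phase, the geometries and harmonic frequencies too. The correction of this step is -4.3 kcal/mol: its reaction energy is 17.1 kcal/mol in electronic energy and 12.8 kcal/mol with zero-point energy. Every vibration keeps some energy even at absolute zero, its zero-point energy; two molecules made from one have fewer vibrations together than the one had. Class aside, over 8,144 computed steps in which one molecule becomes two, none larger than 24 non-hydrogen atoms, the correction has a median of -3.8 kcal/mol, and four in five lie between -5.0 kcal/mol and -2.4 kcal/mol; a step of an unknown class can go by this: take 3.8 kcal/mol off its electronic reaction energy, give or take 1.4 kcal/mol. For the 350 steps counted in this class alone the correction has a median of -4.3 kcal/mol and spans -4.5 kcal/mol to -3.9 kcal/mol in four cases of five; this step lies inside that range. To estimate the reaction energy with zero-point energy of a further step of this class, take 4.3 kcal/mol off its electronic reaction energy and allow 0.4 kcal/mol, that range's farthest reach from its median; a margin here is on the correction alone, not on the reaction energy's own accuracy. On this step, by the count of molecules alone, 17.1 kcal/mol less 3.8 kcal/mol gives 13.3 kcal/mol, 0.5 kcal/mol from the computed 12.8 kcal/mol: inside the count's margin of 1.4 kcal/mol. With the class's median, 17.1 kcal/mol less 4.3 kcal/mol, the estimate for this step, 12.8 kcal/mol, meets the computed value to the tenth; the nearer estimate is the class's.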